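`C=C/[CH:3]=[N+:1](\C)[CH2-:7].OC[C:9]#[CH:6]`

You have two bonds to make in this step, C3-C6 and C7-C9, and here it is as drawn: `C=C/[CH:3]=[N+:1](\C)[CH2-:7].OC[C:9]#[CH:6]>>C=C[C@@H:3]1[N:1](C)[CH2:7][C:9](CO)=[CH:6]1`. Nothing has to break outright. C3-N1 drops to a single bond, and C6-C9 drops from a triple to a double bond. The step drawn here, read from left to right, is a 1,3-dipolar cycloaddition of an azomethine ylide to an alkyne.

Read the left side with me. In `C=C/[CH:3]=[N+:1](/[CH2-:7])C` you have N1 carrying a formal plus charge and a methyl group, double-bonded to C3 and single-bonded to C7, and C7 carries the formal minus charge. C3 bears a vinyl group. In `[CH:6]#[C:9]CO` the triple bond runs between C6, the terminal carbon with its hydrogen, and C9, which bears the hydroxymethyl group.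

Now the right side: `C=C[C@H:3]1[CH:6]=[C:9](CO)[CH2:7][N:1]1C` has a ring of five atoms, one nitrogen and four carbons. Walk round it from N1 and you pass C3, C6, C9 and C7, then you are back at N1. The formal charges are gone, the vinyl group stays on C3, the hydroxymethyl group stays on C9, and the ring's double bond lies between C6 and C9. So the structures tell you which atoms meet: C3 with C6, and C7 with C9.

Three things are open: where the transition state lies, how far the bond changes have come there, and how high the barrier is. To put numbers on the path you need two conventions. First, energies are given in electronic energy at B3LYP-D3(BJ)/def2-SVP in the gas phase and a barrier is counted from the complex of the two partners, unless something else is named. Second, the charges are IAO charges and the bond orders are of Wiberg's kind, in the IAO basis.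

Where on the path does the transition state lie? 26% of the stretch of the path in which the bonds change lies before the transition state. And how far have the bond changes come there? Judged by how far the bond changes have come at the transition state, 19% on average (under 40% early, over 60% late), the transition state is early; the per cent of the stretch says where it lies on the way, which is another measure. How high is the barrier on the way to C3-C6 and C7-C9? The calculation finds a barrier that comes to 3.3 kcal/mol in electronic energy above the complex of the two partners at B3LYP-D3(BJ)/def2-SVP in the gas phase. Beside it stands a barrier that comes to 3.7 kcal/mol in electronic energy above the complex of the two partners at ωB97M-V/def2-TZVP//B3LYP-D3(BJ)/def2-SVP in the gas phase. The path has a single stage.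

Now look at C3-C6 and C7-C9 themselves: at 26% of the stretch of the path in which the bonds change, the electronic energy at B3LYP-D3(BJ)/def2-SVP in the gas phase is 3.3 kcal/mol above the complex of the two partners, with C3-C6 at 2.46 Å (bond order 0.20), C7-C9 at 2.42 Å (0.22). Stay with the same two pairs, C3 with C6 and C7 with C9: at 73% of that stretch the energy is -28.4 kcal/mol, with C3-C6 at 1.93 Å (bond order 0.76), C7-C9 at 1.79 Å (0.83).

The path goes on beyond the point at 73% of that stretch: the energy there is still 42.9 kcal/mol above the minimum at the product end of the path. The calculation gives a -71.3 kcal/mol reaction energy in electronic energy between the minima at the two ends of the path at B3LYP-D3(BJ)/def2-SVP in the gas phase.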